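`O=[C:11]1[C@H:2]2[CH:4]=[CH:1][C@@H:10]([O:3]1)[CH:9]=[CH:5]2>>O=[C:11]=[O:3].[cH:2]1[cH:4][cH:1][cH:10][cH:9][cH:5]1`

`O=[N+]([O-])c1ccc([C:9]2=[CH:5][C@@H:2]3[C:11](=O)[O:3][C@H:10]2[CH:1]=[CH:4]3)cc1>>O=[C:11]=[O:3].O=[N+]([O-])c1ccc(-[c:9]2[cH:10][cH:1][cH:4][cH:2][cH:5]2)cc1`

The two reactions drawn here belong to one class: read from left to right, each is a retro-Diels-Alder loss of carbon dioxide from the bicyclic adduct of a 2-pyrone and an alkyne.

The bicyclic skeleton is the same in the hydrogen member and the 4-nitrophenyl member. Two bridgehead carbons, C2 and C10, are linked by three bridges of two atoms each. In the lactone bridge, C11 carries the carbonyl oxygen and is bonded to C2, and O3 is bonded to C11 and C10. The two alkene bridges run from C2 through C4 and C1 to C10, and from C2 through C5 and C9 to C10. Any two bridges close a six-membered ring through the bridgeheads. In both reactions two bonds break, C2-C11 and C10-O3, and no bond forms between atoms that were apart. The lactone bridge leaves as carbon dioxide, and O3-C11 rises to a double bond. The bridgeheads and the alkene bridges remain as a six-membered carbon ring: C2-C4, C2-C5, C1-C10 and C10-C9 gain double-bond character, while C4-C1 and C5-C9, double bonds in the reactant, become bonds of a benzene ring. The one group that differs stands on C9: a hydrogen atom in the hydrogen member, and in the 4-nitrophenyl member a benzene ring joined through one carbon, with the nitro group at the opposite position of that ring. C9 is an alkene carbon and belongs to neither breaking bond. It is bonded to C10, whose bond to O3 breaks, and C5 stands between C9 and C2. The hydrogen member gives carbon dioxide and benzene; the 4-nitrophenyl member gives carbon dioxide and a benzene ring with the 4-nitrophenyl group still on C9.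

The geometries come from B3LYP-D3(BJ)/def2-SVP for both kinds of energy, the harmonic frequencies from the same level; both members' barriers are counted from the reactant at its lowest located minimum; the level B3LYP-D3(BJ)/def2-SVP and the gas phase apply to every barrier here; which barrier is the lower is said only for gaps over 1.0 kcal/mol; a free energy here means 298.15 K and an ideal gas at 1 atm for every molecule. For the hydrogen member the barrier in electronic energy is 13.9 kcal/mol, for the 4-nitrophenyl member it is 15.4 kcal/mol: the hydrogen member has the lower barrier, by 1.5 kcal/mol. In free energy the calculation gives 12.1 kcal/mol for the hydrogen member and 13.3 kcal/mol for the 4-nitrophenyl member: the hydrogen member has the lower barrier, by 1.2 kcal/mol. Going from electronic energy to free energy, the barrier of the hydrogen member moves by -1.8 kcal/mol, that of the 4-nitrophenyl member by -2.1 kcal/mol; with its sign, as the 4-nitrophenyl member's barrier less the hydrogen member's, the gap reads +1.5 kcal/mol and then +1.2 kcal/mol: a move of 0.3 kcal/mol. Across 329 counted pairs of 247 reactions in this class, barriers move by 1.9 kcal/mol in the median, gaps by 0.2 kcal/mol, each taken without its sign; in eight of ten pairs the gap moves by 0.4 kcal/mol at most; the order that is called in electronic energy, in 129 pairs, stands in free energy in 103, is turned round in none and is too close to call in 26; the class's count takes in this pair too. If a further pair of this class is in question, the gap in electronic energy carries over to free energy as it is, within 0.4 kcal/mol in eight cases of ten; a single barrier is another matter: its median move, 1.9 kcal/mol, is at least twice the gap's, 0.2 kcal/mol; these numbers leave aside how near the harmonic treatment comes to the truth. For this pair the gap's move is 0.3 kcal/mol: within the 0.4 kcal/mol that covers eight cases of ten; the hydrogen member has the lower barrier in electronic energy and in free energy alike: the order holds.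

How often such an estimate holds was counted on some computed cases of the class; for further cases it may hold less often.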